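In `COC(OC)[C:2]#[N+:1][N-:3][C:8](C)=[O:9]>>COC(OC)[c:2]1[n:1][n:3][c:8](C)[o:9]1`, a dimethoxymethyl group sits on C2 and an acetyl group on N3. The carbon next to C2 bears one hydrogen and two methoxy groups, and these are the only substituents on that carbon. C8 bears a methyl group and is double-bonded to O9. The reactant is an uncharged molecule with two separated formal charges: an open chain runs from C2 through N1 and N3 to C8 and O9, with the positive charge on N1 and the negative charge on N3. C2 is the carbon end of a triple bond to N1, and O9 is the carbonyl oxygen at the far end of the chain. The reaction joins these two ends: the new bond C2-O9 forms. In the same step, C2-N1 drops from a triple to a double bond, C8-O9 drops to a single bond, and N3-C8 rises to a double bond. The product is an uncharged five-membered ring of two carbons, two nitrogens and one oxygen. In it, O9 stands between C2 and C8.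

We have computed 30 reactions of this reaction's class ourselves and counted them into a card (the numbers of one class's reactions, counted together); as drawn, each of them is a ring closure of an N-acyl nitrile imine to a 1,3,4-oxadiazole; all of them start from a nitrile imine whose nitrile carbon bears a carbon group and whose end nitrogen bears an acyl group, an alkoxycarbonyl group or a carbonyl group with a group bound through sulfur. Measured from the minimum at the reactant end of the path, every barrier here is an electronic energy at ωB97M-V/def2-TZVP//B3LYP-D3(BJ)/def2-SVP in the gas phase. The card's barriers: median 4.9 kcal/mol; eight in ten from 4.3 kcal/mol to 5.7 kcal/mol. As an estimate for a member left out, the median of the others has a mean absolute error of 0.6 kcal/mol; for 93% of the members it lies within two kcal/mol. Estimated from the other members alone, this reaction's barrier is 4.9 kcal/mol. The calculation on this reaction itself puts the barrier at 5.1 kcal/mol. Of the card's barriers eight in ten fill a range, and this one lies inside it. The estimate came out 0.2 kcal/mol too low, a miss smaller than the card's mean error of 0.6 kcal/mol. At the saddle point, the card has C2-O9 between 2.26 Å and 2.33 Å in eight of ten reactions and estimates 2.32 Å; calculated: 2.33 Å.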